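A: We begin at the reactant end of the path, where the atoms are bonded as on the left of this reaction: `COC(=O)C[C:7](=[CH2:5])[CH2:6][N:1]=[N+:9]=[N-:8]>>COC(=O)C[C:7]([CH2:5][N:8]=[N+:9]=[N-:1])=[CH2:6]`.

B: Walk me through the left side, atom by atom.

A: C7 is the centre. It carries C5 through a double bond, C6 through a single bond, and a third carbon, a methylene link to the ester group. C6 holds the azide through N1. N1 is joined to N9, and N9 to the terminal nitrogen N8.

B: Now the right side.

A: There C5 holds the azide through N8, and C6 is the bare methylene end on C7. N1 has become the terminal nitrogen and N8 the inner one, with N9 between them. The ester group and its methylene link stand alike on both sides.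

B: Name the bonds that change.

A: N8-C5 forms and N1-C6 breaks. C6-C7 rises to a double bond and C7-C5 drops to a single bond. Read along the chain, the atoms involved run N8, N9, N1, C6, C7, C5.

B: Give the step its name.

A: As drawn, from left to right, this step is a [3,3]-sigmatropic shift of an allylic azide (Winstein rearrangement). The molecules on the two sides of this step are the same, though atoms have changed places: the step is degenerate.

B: Then the terms for the numbers, please.

A: Throughout, energies are given in electronic energy at B3LYP-D3(BJ)/def2-SVP in the gas phase and a barrier is counted from the minimum at the reactant end of the path, unless something else is named, and by bond order is meant the Wiberg bond order in the IAO basis.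

B: What do N8-C5 and N1-C6 measure on the climb?

A: In the calculation, once 24% of the stretch of the path in which the bonds change lies behind, the electronic energy at B3LYP-D3(BJ)/def2-SVP in the gas phase has come to 18.2 kcal/mol above the minimum at the reactant end of the path; N8-C5 measures 2.34 Å (bond order 0.14), N1-C6 measures 1.74 Å (0.71).

B: Where does the transition state lie?

A: The transition state is reached at 51% of the stretch of the path in which the bonds change. Judged by how far the bond changes have come at the transition state, 51% on average (under 40% early, over 60% late), the transition state is central; the per cent of the stretch says where it lies on the way, which is another measure. Along the path the bonds change in one stage.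

B: How high does the path stand there?

A: The climb comes out as a 25.6 kcal/mol barrier at B3LYP-D3(BJ)/def2-SVP in the gas phase, in electronic energy, above the minimum at the reactant end of the path. Beside it stands a 28.3 kcal/mol barrier at ωB97M-V/def2-TZVP//B3LYP-D3(BJ)/def2-SVP in the gas phase, in electronic energy, above the minimum at the reactant end of the path.

B: Stay with the same four atoms. What do N8-C5 and N1-C6 measure on the other side of the transition state?

A: On that side, once 77% of the stretch of the path in which the bonds change lies behind, the electronic energy at B3LYP-D3(BJ)/def2-SVP in the gas phase has come to 18.0 kcal/mol above the minimum at the reactant end of the path; N8-C5 measures 1.70 Å (bond order 0.74), N1-C6 measures 2.37 Å (0.13). The path goes on beyond the point at 77% of that stretch: the energy there is still 18.7 kcal/mol above the minimum at the product end of the path. The calculation gives a reaction energy of -0.7 kcal/mol at B3LYP-D3(BJ)/def2-SVP in the gas phase, in electronic energy, between the minima at the two ends of the path.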